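`FC(F)(F)[C@@H:7]1[CH:6]=[N:1][CH2:5]1`

Start with a small ring and what hangs on it. The reactant is a four-membered ring with one nitrogen atom and one double bond. C7 carries the trifluoromethyl group and one hydrogen, and it is the stereocentre of the molecule. On one side of it stands C6, which bears one hydrogen and is doubly bonded to N1. On the other side stands C5, a methylene carbon joined to N1 by a single bond. The step as drawn is `FC(F)(F)[C@@H:7]1[CH:6]=[N:1][CH2:5]1>>FC(F)(F)/[CH:7]=[CH:6]\[N:1]=[CH2:5]`.

The step drawn here, read from left to right, is a four-electron ring opening of a 1-azetine.

Read across the arrow, C7-C5 breaks. C7-C6 rises to a double bond, N1-C5 rises to a double bond, and C6-N1 drops to a single bond. The ring atoms remain as an open chain in the order C7, C6, N1, C5. Every hydrogen stays on its carbon, and the trifluoromethyl group stays on C7. C5 is now a methylene end on N1. The product is drawn with the trifluoromethyl group and N1 cis across C7-C6.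

The structures fix which bonds change. They leave open how high the path climbs, where on it the transition state stands, and how C7-C5 goes. On the energies, what follows is electronic energy at B3LYP-D3(BJ)/def2-SVP in the gas phase wherever nothing else is named, with each barrier counted from the minimum at the reactant end of the path. On the bonds, the bond orders are of Wiberg's kind, in the IAO basis.

Where does the transition state lie? The transition state lies at 43% of the stretch of the path in which the bonds change, and judged by how far the bond changes have come, the transition state is central.

How high does the path reach there? The step meets a barrier in electronic energy above the minimum at the reactant end of the path at B3LYP-D3(BJ)/def2-SVP in the gas phase that comes to 37.1 kcal/mol. Beside it stands a barrier in electronic energy above the minimum at the reactant end of the path at ωB97M-V/def2-TZVP//B3LYP-D3(BJ)/def2-SVP in the gas phase that comes to 40.3 kcal/mol.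

How many stages does the path run through? The path runs in one stage.

Where on the stretch does C7-C5 pass the middle of its change? C7-C5 reaches half of its change at 46% of the stretch of the path in which the bonds change.

Where does C7-C5 stand at the next point of the path? 51% into the stretch of the path in which the bonds change, the electronic energy at B3LYP-D3(BJ)/def2-SVP in the gas phase stands at 35.9 kcal/mol above the minimum at the reactant end of the path; C7-C5 is 2.23 Å long (bond order 0.44).

The atoms to look at again are C7 and C5. 99% into that stretch the energy stands at 10.0 kcal/mol; C7-C5 is 2.64 Å long (bond order 0.10). Here the point at 99% of that stretch is not the path's end: its energy stands 14.2 kcal/mol above the minimum at the product end of the path. The calculation gives a reaction energy of -4.2 kcal/mol in electronic energy between the minima at the two ends of the path at B3LYP-D3(BJ)/def2-SVP in the gas phase.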